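A: Take the groups as drawn: `COc1cc(C[C@@H](COCc2ccccc2)[OH:2])nc(OC)n1.CN(C)c1cc[n+:7]([C:5](C)=O)cc1.CC(=O)[O-:4]>>COc1cc(C[C@@H](COCc2ccccc2)[O:2][C:5](C)=O)nc(OC)n1.CC(=O)[OH:4].CN(C)c1cc[n:7]cc1`. O2 carries H2 and stands on a stereocentre, a carbon that also bears a benzyloxymethyl group and a methylene linked to a dimethoxypyrimidine ring. C5 is the carbonyl carbon of an acetyl group, with a methyl group and a carbonyl oxygen beside it. N7, bonded to C5, is the positively charged nitrogen of a pyridinium ring, and the ring carbon opposite N7 carries a dimethylamino group. O4 is an oxygen of the acetate, which carries the negative charge.

B: What has to change between those structures?

A: O2-C5 forms and C5-N7 breaks. O2-H2 breaks and H2-O4 forms. In the products O2 carries the acetyl group, O4 carries the former H2 in acetic acid, and N7 is a neutral ring nitrogen. The stereocentre is drawn the same on both sides.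

A: The change drawn is an acyl transfer from an acyl pyridinium ion to an alcohol, with a carboxylate taking the proton.

B: Then C5 and H2 each change partners. How close is O2 to C5 at the transition state, and where does H2 sit between O2 and O4?

A: The optimised structure shows an O2-C5 distance of 1.98 Å and H2-O4 at 1.19 Å and C5-N7 at 1.53 Å and O2-H2 at 1.23 Å at the saddle.

B: What are those bonds on either side of the transition state?

A: The breaking bonds show C5-N7 of length 1.47 Å at the path's start and O2-H2 at 1.00 Å at the reactant end of the path. The new bonds show O2-C5 at 1.36 Å at the path's product end and H2-O4 at 0.98 Å at the product end.

B: Lengths of different atom pairs are awkward to set side by side. At C5, how much bonding is there to O2, and how much to N7? And around H2, how much to O2, and how much to O4?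

A: For that we need bond orders, and the Wiberg bond orders were taken from GFN2-xTB. At C5 the computation shows an O2-C5 bond order of 0.30 at the transition state and a C5-N7 bond order of 0.81. Around H2 the computed structure has an O2-H2 bond order of 0.37 and an H2-O4 bond order of 0.45.

B: How high is this transition state, and where does the step finish?

A: One note on the energies: counting starts at the path's first minimum, in gas-phase electronic energy; at the start of the path the molecules lie together as a single complex. Behind the energies and structures stands the neural network potential OrbMol v2. The potential stands in for ωB97M-V with def2-TZVPD. Each electronic energy holds a correction from a small network trained on like steps at the potential's target DFT level. The climb comes out as a barrier of 8.2 kcal/mol. Only one starting arrangement and conformer of the partners was followed.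

B: And on the product side?

A: The step as drawn has a -18.8 kcal/mol reaction energy, between the minima at either end, with the products still together as one complex. Zero-point energy is missing from the electronic energies, while a hydrogen moves in this step. The path ends with the pyridine off the carbon, and a shallow adduct in between cannot be ruled out at the reference level.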